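`C[C:2]1=[C:6](C(F)(F)F)[CH2:4][S:1](=O)(=O)[CH2:5]1>>C[C:2]([C:6](C(F)(F)F)=[CH2:4])=[CH2:5].O=[S:1]=O`

`C[C:2]1=[C:6](F)[CH2:4][S:1](=O)(=O)[CH2:5]1>>C[C:2]([C:6](F)=[CH2:4])=[CH2:5].O=[S:1]=O`

The two reactions drawn here belong to one class: read from left to right, each is a cheletropic loss of sulfur dioxide from a 3-sulfolene to a diene.

Same in the trifluoromethyl member and the fluoro member: the ring and everything that happens to it. Each reactant is a five-membered ring of four carbons and one sulfur. S1 carries two doubly bonded oxygens and sits between the methylene carbons C4 and C5. C4 is bonded to C6, C5 is bonded to C2, and a double bond joins C2 and C6, closing the ring. C2 carries a methyl group in both.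

Two bonds break, C4-S1 and C5-S1, and no bond forms between atoms that were apart. The ring opens and S1 leaves with its oxygens. In the remaining four-carbon chain, C6-C2 drops to a single bond, while C4-C6 and C2-C5 each rise to a double bond.

The one change is the group on C6: a trifluoromethyl group in the trifluoromethyl member, a fluorine atom in the fluoro member. C6 has no bond to S1, but it is directly bonded to C4, which loses its bond to S1. The products are sulfur dioxide and a diene with C4 and C5 as its methylene ends, the methyl group on C2 and the varied group on C6.

Electronic energy and the level B3LYP-D3(BJ)/def2-SVP apply to every barrier here; no lower barrier is named where the two lie within 1.0 kcal/mol; for either member a barrier is the height above the reactant at its lowest located minimum; the geometries come from the gas phase for both media.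

In the gas phase the barrier is 20.9 kcal/mol for the trifluoromethyl member and 20.0 kcal/mol for the fluoro member: 0.9 kcal/mol apart, and so too close to call.

The trifluoromethyl member's barrier stands at 21.9 kcal/mol and the fluoro member's at 20.6 kcal/mol in a conductor-like polarizable continuum model of toluene, a gap of 1.3 kcal/mol with the fluoro member as the lower.

From the gas phase to the conductor-like model of toluene the trifluoromethyl member's barrier moves by +1.0 kcal/mol and the fluoro member's by +0.6 kcal/mol; the gap, the fluoro member's barrier less the trifluoromethyl member's, goes from -0.9 kcal/mol to -1.3 kcal/mol: a move of 0.4 kcal/mol.

For the 438 pairs counted in this class, which 294 reactions make up, 0.6 kcal/mol is the median size of a barrier's move and 0.3 kcal/mol that of a gap's; eight of ten gaps move by 0.7 kcal/mol or less; of the 266 pairs with a called gap in the gas phase the order is the same in the conductor-like model of toluene for 238, the other way round for none and too close to call for 28; this pair is one of those counted.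

As for a further pair of this class, the estimate of the gap in the conductor-like model of toluene is the gap in the gas phase, to within 0.7 kcal/mol in eight cases of ten; the barriers themselves move at least twice as far: 0.6 kcal/mol in the median against 0.3 kcal/mol; none of these numbers says how accurate the continuum model is.

With 0.4 kcal/mol, the move of this pair's gap lies within the allowance of 0.7 kcal/mol; the order of the two is too close to call in the gas phase and called in the conductor-like model of toluene, with the fluoro member the lower.

How often such an estimate holds was counted on some computed cases of the class; for further cases it may hold less often.

B3LYP-D3(BJ)/def2-SVP puts the gas-phase barriers too low: on the same geometries ωB97M-V/def2-TZVP gives 34.9 kcal/mol for the trifluoromethyl member and 33.9 kcal/mol for the fluoro member.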